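Groups first, as drawn in `CC(=O)OC[C:1]([N-:6][N+:8]#[C:3]C)=[O:2]>>CC(=O)OC[c:1]1[n:6][n:8][c:3](C)[o:2]1`: C3 carries a methyl group, and C1 carries a methylene group linked through oxygen to an acetyl group, which makes that arm an acetate ester.

As drawn, from left to right, this step is a ring closure of an N-acyl nitrile imine to a 1,3,4-oxadiazole.

The reactant is an open chain: C3 is triply bonded to N8, N8 is bonded to N6, N6 is bonded to C1, and C1 is double-bonded to O2. Note the formal charges on two neighbouring atoms: plus on N8, minus on N6. C1 is a carbonyl carbon, with O2 as its oxygen. The one new bond is C3-O2, which joins that carbonyl oxygen to the methyl-bearing carbon at the other end of the chain. C1-O2 drops to a single bond. N6-C1 rises to a double bond. C3-N8, triple in the reactant, is a double bond in the product when that is written with alternating bonds. The product carries no formal charges. Its ring has five members: one oxygen, two nitrogens, two carbons.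

The barriers told here are electronic energies, all at B3LYP-D3(BJ)/def2-SVP; no structure was relaxed in a solvent model: each such model acts on the gas-phase geometries as they are; a barrier is counted from the reactant at its lowest located minimum. For this step a barrier of 7.6 kcal/mol in the gas phase stands beside one of 8.4 kcal/mol in a conductor-like polarizable continuum model of toluene; the shift with the change of medium is +0.8 kcal/mol. Looking at all 134 counted steps of this class, eight of ten shifts lie from +0.3 kcal/mol to +1.0 kcal/mol, around a median of +0.8 kcal/mol; this step, itself counted, lies within that span. For a further step that belongs to this class, add 0.8 kcal/mol to its barrier in the gas phase to estimate the one in the conductor-like model of toluene, the margin being 0.5 kcal/mol, the farthest that the span runs from its median; the margin is on the shift alone, not on how true the continuum model is; more than half of the median shift is margin here (0.5 kcal/mol of 0.8 kcal/mol): the direction carries to a further step, the size much less so. Put to this step, the rule gives 7.6 kcal/mol plus 0.8 kcal/mol, or 8.4 kcal/mol: to the tenth the barrier computed in the conductor-like model of toluene; without the 0.8 kcal/mol of the rule the gap is 0.8 kcal/mol.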